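At the reactant end of the path stand the two molecules of the reaction `CC[C:8]#[N+:9][N-:3]C.C[C:4](c1ccoc1)=[O:1]>>CC[C:8]1=[N:9][N:3](C)[C@:4](C)(c2ccoc2)[O:1]1`. As drawn, from left to right, this step is a 1,3-dipolar cycloaddition of a nitrile imine to a carbonyl group. In the left-hand molecule, the chain runs from an ethyl group through C8 and N9 to N3, which carries a methyl group. C8 is drawn with a triple bond to N9; N9 bears a positive formal charge and N3 a negative one. In the other molecule, C4 carries a methyl group and a furan ring, and is drawn with a double bond to O1.

Reading the drawn product against these structures, two bonds form: C8-O1 and N3-C4. Each new bond joins an end of the chain to an atom of the carbonyl group: C8 to O1, and N3 to C4. The left-hand molecule brings three atoms to the new ring, C8, N9 and N3, and the other brings two, C4 and O1. The product is a five-membered ring of these atoms, with the ethyl group on C8, the methyl group on N3, and a methyl group and the furan ring on C4. C8-N9 is drawn as a double bond there, and O1-C4 drops to a single bond. N9 and N3 carry no formal charge in the product as drawn, C4 is a stereocentre, and the furan ring is drawn alike on both sides.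

By bond order is meant the Wiberg bond order in the IAO basis, by charge the IAO charge. Unless the sentence names something else, read every energy as electronic energy at B3LYP-D3(BJ)/def2-SVP in the gas phase and every barrier as measured from the complex of the two partners. The atoms to look at are C8 and O1, and N3 and C4. The point at 2% of the stretch of the path in which the bonds change has an electronic energy at B3LYP-D3(BJ)/def2-SVP in the gas phase of 4.9 kcal/mol above the complex of the two partners, with 2.59 Å for C8-O1 (bond order 0.03), 2.57 Å for N3-C4 (0.08).

How high is the barrier? In the calculation the step has a 10.1 kcal/mol barrier in electronic energy above the complex of the two partners at B3LYP-D3(BJ)/def2-SVP in the gas phase. Beside it stands a 10.1 kcal/mol barrier in electronic energy above the complex of the two partners at ωB97M-V/def2-TZVP//B3LYP-D3(BJ)/def2-SVP in the gas phase.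

Where does the transition state lie? The transition state comes at 43% of the stretch of the path in which the bonds change. Judged by how far the bond changes have come at the transition state, 26% on average (under 40% early, over 60% late), the transition state is early; the per cent of the stretch says where it lies on the way, which is another measure. Along the path the bonds change in one stage.

What lengths and bond orders do C8-O1 and N3-C4 have at the transition state? The point at 43% of the stretch of the path in which the bonds change has an electronic energy at B3LYP-D3(BJ)/def2-SVP in the gas phase of 10.1 kcal/mol above the complex of the two partners, with 2.09 Å for C8-O1 (bond order 0.24), 2.21 Å for N3-C4 (0.28). From the point at 43% of that stretch the energy has 48.3 kcal/mol yet to fall to the minimum at the product end of the path. The calculation gives a reaction energy of -38.2 kcal/mol in electronic energy between the minima at the two ends of the path at B3LYP-D3(BJ)/def2-SVP in the gas phase. For steps of this kind the more reliable ωB97M-V/def2-TZVP puts the reaction energy about 8 kcal/mol lower than B3LYP-D3(BJ)/def2-SVP does, which would make it about -46 kcal/mol for this step.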